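In `CCC(=O)C1(C)CC[C:1](=[O+:5][O-:6])CC1>>CCC(=O)C1(C)CC[C:1]2(CC1)[O:5][O:6]2`, the bond to be made is C1-O6, no bond is drawn as breaking, and C1-O5 drops to a single bond. The step drawn here, read from left to right, is a closure of a carbonyl oxide to a dioxirane. The reactant is built on a six-membered carbocycle in which C1, a ring carbon, is joined by a double bond to O5. O5 carries the formal positive charge and is joined to O6, a terminal oxygen with the formal negative charge. Besides O5, C1 bears the two ring methylene carbons and no hydrogen. The ring carbon opposite C1 is quaternary and bears a methyl group and a propanoyl group, an ethyl ketone attached through its carbonyl carbon. What is new in the product is a three-membered ring of C1, O5 and O6, spiro-fused to the carbocycle at C1. C1 now bears two oxygens and the two ring methylene carbons, and both oxygens are formally neutral. Electronic energies in the gas phase, barriers from the reactant at its lowest located minimum; both levels on geometries from B3LYP-D3(BJ)/def2-SVP. 21.8 kcal/mol at M06-2X/def2-TZVP, 19.3 kcal/mol at ωB97M-V/def2-TZVP: this step's barrier moves by -2.5 kcal/mol between the two. Of its class 32 steps are computed alike: for them that move has a median of -2.5 kcal/mol, and eight of ten lie between -2.8 kcal/mol and -2.3 kcal/mol: this step lies inside that span. What carries over to a next step computed alike is the barrier at M06-2X/def2-TZVP plus the class's median, with an allowance of 0.3 kcal/mol, as an estimate of the barrier at ωB97M-V/def2-TZVP: in the class itself that held for eight of ten or more of the steps. This step's own barriers, 21.8 kcal/mol at M06-2X/def2-TZVP and 19.3 kcal/mol at ωB97M-V/def2-TZVP, differ by 2.5 kcal/mol; after the median is added the sum, 19.3 kcal/mol, stands 0.0 kcal/mol away, within the allowance. This step is itself among the 32 steps counted.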